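In the step `C(C(F)(F)F)O[C@]([O-:4])(c1ccc2c(c1C(c1c(OC)cccc1)=O)cccc2)[NH+:6]1CCCC1.c1ccc[c:10](=[O:3])[nH:5]1>>c1(c(cccc1)C(=O)c1c2c(ccc1[C@@]([N:6]1CCCC1)([OH:4])OCC(F)(F)F)cccc2)OC.c1ccc[c:10]([OH:3])[n:5]1`, O4-H5 and H6-O3 form, while N6-H6 and N5-H5 break. In kind, the step is a proton relay through 2-pyridone that turns a zwitterionic tetrahedral adduct into the neutral one.

In the substrate, O4 carries the formal negative charge. N6, the nitrogen of a pyrrolidine ring, carries the formal positive charge and bears H6. O4 and N6 stand on the same tetrahedral carbon, which also holds a trifluoroethoxy group and a naphthalene ring. The neighbouring ring position of that naphthalene carries a benzoyl group with a methoxy substituent. In the pyridone, H5 sits on N5, and O3 is doubly bonded to C10, the ring carbon next to N5. H5 leaves N5 for O4, and H6 leaves N6 for O3. In the drawn products, O3-C10 turns into a single bond, N6 is a neutral amine nitrogen, and O4 is part of a hydroxyl group.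

Two hydrogens thus change partners within one step. What are the lengths of the four bonds to hydrogen, and how do the two hydrogens compare at the saddle point?

For the bonds that break, the calculation yields N6-H6 of length 1.05 Å at the path's reactant end and an N5-H5 distance of 1.05 Å at the path's reactant end. How do N6-H6 and N5-H5 compare at the saddle point? N5-H5 in the transition structure, 1.34 Å, is longer than N6-H6, 1.09 Å. On the forming side, O4-H5 at the saddle, 1.15 Å, is shorter than H6-O3, 1.51 Å. The new bonds in the products have O4-H5 at 0.99 Å at the end of the path and an H6-O3 distance of 1.00 Å in the path's last minimum.

What do the bond orders say of the same structure? Here the bond orders are Wiberg's, computed with GFN2-xTB. The forming bonds have a bond order of 0.50 for O4-H5 at the saddle point and a bond order of 0.18 for H6-O3. The breaking bonds have a bond order of 0.71 for N6-H6 and a bond order of 0.37 for N5-H5. The carbon-oxygen bond of the pyridone unit shows a bond order of 1.38 for O3-C10.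

What is the barrier, and where does the step finish in energy? The source of both energies and geometries is the neural network potential OrbMol v2. For the energies, values are gas-phase electronic energy, counted from the minimum on the reactant side, unless noted; in that minimum the molecules lie together as one complex. The proton relay has a 3.9 kcal/mol barrier. For the step as a whole, the calculation shows a reaction energy that comes to -1.3 kcal/mol between the path's two minima, where the products stay together as one complex. The barrier comes from a single starting conformer. The potential was built to copy ωB97M-V/def2-TZVPD. To match DFT on like steps, the energy of the saddle point was lowered by three tenths of a kcal/mol.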